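Question: for the cycloaddition `CC(C)[C:2]#[N+:4][O-:3].C[C:9](C=O)=[CH2:8]>>CC(C)[C:2]1=[N:4][O:3][C@:9](C)(C=O)[CH2:8]1`, follow the bond changes along the computed path and say where the transition state lies, in which order the new bonds change, and how high the barrier is.

Two bonds form: C2-C8 is a new bond between the carbon of `CC(C)[C:2]#[N+:4][O-:3]` that carries the isopropyl group and the methylene carbon of `C[C:9](C=O)=[CH2:8]`, and O3-C9 is a new bond between the terminal oxygen and the alkene carbon that carries the methyl group and the aldehyde group. Within the partners, C2-N4 drops to a double bond and C8-C9 drops to a single bond. No bond is broken outright. The product `CC(C)[C:2]1=[N:4][O:3][C@:9](C)(C=O)[CH2:8]1` contains a ring of five atoms, made of C2, N4, O3, C9 and C8, and C9 becomes a stereocentre with four different neighbours. At the transition state the reacting atoms form a ring of five atoms as well, and the carbonyl group of the aldehyde is s-cis to the reacting C8-C9 double bond.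

The drawn structures leave three things open. Do the two new bonds change in a single sweep, and does one of them run behind the other? Where on the path does the energy reach its top? How high is that top?

Two conventions are needed for the answer. For the energies, what follows is electronic energy at B3LYP-D3(BJ)/def2-SVP in the gas phase wherever nothing else is named, with each barrier counted from the complex of the two partners. For the bonding, the bond orders are of Wiberg's kind, in the IAO basis and the charges are IAO charges.

The walk starts at the reactant end of the path, and the things to look at there are the two gaps between the partners, the one at the methylene carbon and the one at the oxygen. In the calculation, 2% into the stretch of the path in which the bonds change, the electronic energy at B3LYP-D3(BJ)/def2-SVP in the gas phase stands at 8.0 kcal/mol above the complex of the two partners; C2-C8 is 2.54 Å long (bond order 0.07), O3-C9 is 2.69 Å long (0.04).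

The next thing to settle is the position of the energy maximum. The path shows that the transition state comes at 29% of the stretch of the path in which the bonds change. By the same measure, judged by how far the bond changes have come, the transition state is early. The climb to that point comes out as a barrier of 12.4 kcal/mol in electronic energy above the complex of the two partners at B3LYP-D3(BJ)/def2-SVP in the gas phase. A single-point energy on the same geometries gives a barrier of 15.7 kcal/mol in electronic energy above the complex of the two partners at ωB97M-V/def2-TZVP//B3LYP-D3(BJ)/def2-SVP in the gas phase.

Beyond the top, the point of interest lies on the product side, where the carbon-carbon contact and the carbon-oxygen contact can be set side by side once again. The computed path has it that 74% into the stretch of the path in which the bonds change, the electronic energy at B3LYP-D3(BJ)/def2-SVP in the gas phase stands at 11.8 kcal/mol below the complex of the two partners; C2-C8 is 1.58 Å long (bond order 0.92), O3-C9 is 1.99 Å long (0.56).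

What remains is the course of the bond changes as a whole. How many stages does it have? On this the calculation is plain: along the path the bonds change in one stage. Each new bond can also be given a mark on the path. For the carbon-carbon bond, C2-C8 is half changed at 40% of the stretch of the path in which the bonds change. For the carbon-oxygen bond, O3-C9 is half changed at 63% of that stretch. As for the sequence of the two, along the path O3-C9 lags behind C2-C8.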